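`FC(F)(F)c1cccc([C:1]#[N+:2][O-:6])c1.CC(=O)[C:9]#[CH:8]`

Ring to watch in this step: C1, N2, O6, C8 and C9, five atoms, all of them marked in `FC(F)(F)c1cccc([C:1]#[N+:2][O-:6])c1.CC(=O)[C:9]#[CH:8]>>CC(=O)[c:9]1[c:1](-c2cccc(C(F)(F)F)c2)[n:2][o:6][cH:8]1`.

The step drawn here, read from left to right, is a 1,3-dipolar cycloaddition of a nitrile oxide to an alkyne.

Reading the drawing atom by atom. On the left, C1 carries a benzene ring with a trifluoromethyl group meta to it, C1 is triple-bonded to N2, and N2 is bonded to O6. N2 bears a formal plus charge and O6 a formal minus charge. In the second molecule, a triple bond joins C8 and C9; C8 bears a hydrogen and C9 bears the acetyl group. Two bonds form, C1-C9 and O6-C8. The drawing pairs C1 with C9, so the acetyl group ends up on the ring carbon next to the carbon with the aryl group, and the hydrogen stays on the ring carbon bonded to O6. The product as drawn has no formal charges.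

Note to self: one saddle point, several numbers that all go by the name of barrier. So, how high is this saddle point? If the structures stay put and the level alone is swapped, what becomes of that number? And where does the step lead?

Before any energy, the convention for these notes: unless the sentence names something else, read every energy as electronic energy at ωB97M-V/def2-TZVP on geometries from B3LYP-D3(BJ)/def2-SVP in the gas phase and every barrier as measured from the separated molecules.

On that convention, the calculation arrives at a barrier of 9.6 kcal/mol above the separated molecules, in electronic energy at ωB97M-V/def2-TZVP//B3LYP-D3(BJ)/def2-SVP in the gas phase.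

Now for the swap of levels, with the structures held fixed: one set of structures, the saddle point and the minima on both sides as optimised at B3LYP-D3(BJ)/def2-SVP, gives a barrier in electronic energy above the separated molecules in the gas phase of 6.0 kcal/mol at B3LYP-D3(BJ)/def2-SVP, 6.1 kcal/mol at PBE0-D3(BJ)/def2-SVP, 8.2 kcal/mol at PBE0-D3(BJ)/def2-TZVP, 10.7 kcal/mol at ωB97X-D/6-311+G(d,p) and 9.6 kcal/mol at ωB97M-V/def2-TZVP.

Next, how far does each of these sit from the level that made the geometries? Starting with the same small basis, set against B3LYP-D3(BJ)/def2-SVP, PBE0-D3(BJ)/def2-SVP//B3LYP-D3(BJ)/def2-SVP moves the barrier, counted from the separated molecules, by 0.1 kcal/mol: the two values count as about the same; both barriers are in electronic energy in the gas phase.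

Moving to the same functional with the triple-zeta basis, set against B3LYP-D3(BJ)/def2-SVP, PBE0-D3(BJ)/def2-TZVP//B3LYP-D3(BJ)/def2-SVP raises the barrier, counted from the separated molecules, by 2.2 kcal/mol; both barriers are in electronic energy in the gas phase.

For the range-separated functional with diffuse functions, set against B3LYP-D3(BJ)/def2-SVP, ωB97X-D/6-311+G(d,p)//B3LYP-D3(BJ)/def2-SVP raises the barrier, counted from the separated molecules, by 4.7 kcal/mol; both barriers are in electronic energy in the gas phase.

That leaves the far end of the path, the product with its closed ring.

The step has a reaction energy that comes to -73.5 kcal/mol between the minima at the two ends of the path, in electronic energy at B3LYP-D3(BJ)/def2-SVP in the gas phase.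

It also has a reaction energy that comes to -79.3 kcal/mol between the minima at the two ends of the path, in electronic energy at ωB97M-V/def2-TZVP//B3LYP-D3(BJ)/def2-SVP in the gas phase.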